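`C[Si:6](C)(C)[N:3](c1ccc(C#N)cc1)[CH:8]=[O:2]`

Three groups sit on N3 in the reaction as drawn, and you can read them straight off the structures: `C[Si:6](C)(C)[N:3](c1ccc(C#N)cc1)[CH:8]=[O:2]>>C[Si:6](C)(C)[O:2]/[CH:8]=[N:3]/c1ccc(C#N)cc1`. As drawn, from left to right, this step is a 1,3-shift of a silyl group from nitrogen to oxygen. What is the reactant, then? It is a formamide with silicon on its nitrogen: N3 bears the trimethylsilyl group through Si6, the formyl carbon C8, and a benzene ring. That ring has a cyano group at the position opposite N3, and neither the ring nor the cyano group has a bond that changes in this step. What sits on Si6? Three methyl groups and N3, which makes four single bonds at silicon. What sits on C8? A hydrogen, N3 and O2, with O2 joined to C8 by a double bond. O2 bears nothing else in the reactant, and neither structure carries a formal charge. Which bonds must change? You can find four, all among the atoms Si6, N3, C8 and O2. The Si6-N3 bond breaks, and a new Si6-O2 bond forms. C8-O2 drops to a single bond, and N3-C8 rises to a double bond. In the product, `C[Si:6](C)(C)[O:2]/[CH:8]=[N:3]/c1ccc(C#N)cc1`, the trimethylsilyl group stands on O2, C8 bears its hydrogen, a single bond to O2 and a double bond to N3, and N3 bears the benzene ring and C8. On geometries from B3LYP-D3(BJ)/def2-SVP throughout: electronic energies in the gas phase, with barriers from the reactant at its lowest located minimum. Between M06-2X/def2-TZVP and ωB97M-V/def2-TZVP this step's barrier moves by -1.2 kcal/mol: from 19.4 kcal/mol to 18.2 kcal/mol. Eight of ten of the 77 steps of its class computed alike show a move between -1.7 kcal/mol and -0.8 kcal/mol, with a median of -1.3 kcal/mol: this step lies inside that span. The barrier at M06-2X/def2-TZVP with the class's median added came within 0.5 kcal/mol of the barrier at ωB97M-V/def2-TZVP in eight of ten or more of these steps: allow for as much on a next step of the class. On this step itself 19.4 kcal/mol with the median added gives 18.1 kcal/mol, 0.1 kcal/mol from the 18.2 kcal/mol at ωB97M-V/def2-TZVP: within that allowance.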